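The bonds to be made and broken are read from the reaction as drawn, `COC(=O)[C:8]#[N+:3][N-:2]C.CS(=O)(=O)[C:5]#[N:1]>>COC(=O)[c:8]1[n:3][n:2](C)[c:5](S(C)(=O)=O)[n:1]1`. The step drawn here, read from left to right, is a 1,3-dipolar cycloaddition of a nitrile imine to a nitrile. The left side holds two open-chain molecules. The nitrile imine contains a chain of three atoms, C8, N3 and N2: C8 is joined to N3 by a triple bond, N3 carries a formal positive charge, and N2, bonded singly to N3, carries a formal negative charge. C8 bears a methyl ester group and N2 bears a methyl group. The other molecule is methanesulfonyl cyanide, in which C5 bears the methylsulfonyl group and is joined to the terminal N1 by a triple bond. The right side holds one uncharged molecule, a triazole with the five ring atoms C8, N3, N2, C5 and N1. Two bonds are new: C8-N1 joins the carbon end of the nitrile imine to the nitrogen of the cyanide, and N2-C5 joins the nitrogen end of the nitrile imine to the cyanide carbon. No bond is lost. C8-N3 and N1-C5, triple on the left, are ring bonds on the right, where N3 and N1 carry no substituent. The energies are electronic, in the gas phase; reaction energies are differences between the separate, relaxed molecules of the two sides; the geometries come from B3LYP-D3(BJ)/def2-SVP and stay the same at both levels. At B3LYP/def2-SVP this step's reaction energy is -87.8 kcal/mol; at B3LYP-D3(BJ)/def2-SVP it is -95.0 kcal/mol; the shift is -7.2 kcal/mol. Over 63 counted steps of this class, the median shift is -6.2 kcal/mol, with eight of ten between -7.2 kcal/mol and -4.5 kcal/mol; this step is among those counted and lies at the lower end of that span. On a further step of the class, take 6.2 kcal/mol off its reaction energy at B3LYP/def2-SVP to estimate the one at B3LYP-D3(BJ)/def2-SVP, usually to within 1.7 kcal/mol, that span's farthest reach from its median; that margin is on the change of level alone. For this step the rule yields -87.8 kcal/mol less 6.2 kcal/mol, that is -94.0 kcal/mol, where B3LYP-D3(BJ)/def2-SVP gives -95.0 kcal/mol, a gap of 1.0 kcal/mol, inside the margin.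

How often such an estimate holds was counted on some computed cases of the class; for further cases it may hold less often.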